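Two bonds have to be made in `C/[N+:1]([CH2-:9])=[CH:3]\C#N.COC[N:5]=[CH2:2]>>COC[N:5]1[CH2:9][N:1](C)[C@@H:3](C#N)[CH2:2]1`: C3-C2 and C9-N5. The drawing marks no bond as broken outright, and C2-N5 and N1-C3 each drop to a single bond. The step drawn here, read from left to right, is a 1,3-dipolar cycloaddition of an azomethine ylide to an imine.

Let us take the left side of the board slowly, one partner at a time. One partner is `C/[N+:1]([CH2-:9])=[CH:3]\C#N`. Its N1 carries a methyl group and the formal positive charge, its C9 is a methylene end with the formal negative charge, and its C3 carries the cyano group and one hydrogen. The other partner is `COC[N:5]=[CH2:2]`, where C2 is a methylene end doubly bonded to N5, and N5 carries the methoxymethyl group.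

Now we draw a line from C3 to C2 and a line from C9 to N5, and the five atoms C2, C3, C9, N1 and N5 form a closed loop. The right side of the board is `COC[N:5]1[CH2:9][N:1](C)[C@@H:3](C#N)[CH2:2]1`. There N1 keeps its methyl group, N5 keeps its methoxymethyl group and C3 keeps its cyano group, and the formal charges on N1 and C9 are gone from the drawing. The path we follow passes through the exo transition state.

All of this is drawing, and now we need the calculation. Two conventions go in the corner of the board. The setting, unless another is named: electronic energy, B3LYP-D3(BJ)/def2-SVP, the gas phase, with a barrier measured from the complex of the two partners. Bond orders are Wiberg bond orders in the IAO basis and charges are IAO charges.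

Let us walk the path from the reactant end and keep our eyes on the atoms that have to meet. How far apart do C3 and C2 stand, and C9 and N5, at a point on the way to the saddle? We put the ruler there: at 23% of the stretch of the path in which the bonds change, the electronic energy at B3LYP-D3(BJ)/def2-SVP in the gas phase is 3.7 kcal/mol above the complex of the two partners, with C3-C2 at 2.42 Å (bond order 0.20), C9-N5 at 2.48 Å (0.15).

Next, the top of the path. How high is the barrier? The calculation gives a 5.0 kcal/mol barrier at B3LYP-D3(BJ)/def2-SVP in the gas phase, in electronic energy, above the complex of the two partners. Beside it stands a 5.5 kcal/mol barrier at ωB97M-V/def2-TZVP//B3LYP-D3(BJ)/def2-SVP in the gas phase, in electronic energy, above the complex of the two partners.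

And where does the transition state lie? 40% of the stretch of the path in which the bonds change lies before the transition state. Early or late is judged here by the bond orders: on average the two forming bonds have come 30% of their way at the transition state (early under 40%, late over 60%), which makes it early; the place on the way, in per cent of the stretch, is a second measure. Along the whole of it, the path runs in one stage.

Then we put the ruler back on C3-C2 and C9-N5: at 98% of the stretch of the path in which the bonds change, the electronic energy at B3LYP-D3(BJ)/def2-SVP in the gas phase is 30.5 kcal/mol below the complex of the two partners, with C3-C2 at 1.63 Å (bond order 0.92), C9-N5 at 1.62 Å (0.89). The path goes on beyond the point at 98% of that stretch: the energy there is still 8.0 kcal/mol above the minimum at the product end of the path. The step carries a reaction energy of -38.5 kcal/mol at B3LYP-D3(BJ)/def2-SVP in the gas phase, in electronic energy, between the minima at the two ends of the path. For steps of this kind the more reliable ωB97M-V/def2-TZVP puts the reaction energy about 8 kcal/mol lower than B3LYP-D3(BJ)/def2-SVP does, which would make it about -46 kcal/mol for this step.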